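In `C[CH:5](C)[C:4](C)(N)[CH2:1][OH:6]>>C[CH:5](C)[CH2:1][C:4](C)(N)[OH:6]`, C1-C5 forms, C4-O6 forms, C4-C5 breaks and C1-O6 breaks. In this step, as in every member of its class, a carbon-carbon bond forms, a carbon-oxygen bond forms, a carbon-carbon bond breaks and a carbon-oxygen bond breaks; the members are steps that start from one molecule, all from two public data sets and recomputed here. In the steps of one class the same bonds change and the same ones share an atom; the members have at most 10 non-hydrogen atoms.

What is the starting molecule? It is a neutral, open-chain amino alcohol. C4 is a quaternary carbon: it bears a methyl group, an amino group, the methine carbon C5 and the methylene carbon C1. C5 carries two methyl groups, and with them it forms an isopropyl group on C4. O6 is the oxygen of the hydroxyl group on C1.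

Where do the changes meet? C1 is the atom at which C1-O6 breaks and C1-C5 forms. C4 is the atom at which C4-C5 breaks and C4-O6 forms. Each reacting carbon of this pair is therefore the site of one bond made and one bond broken.

What is new in the product? It is again a neutral open chain, in which the isopropyl group stands on the methylene carbon C1. The hydroxyl group stands on C4, which now bears an amino group and a hydroxyl group on the same carbon, along with its methyl group.

What do the reacting atoms form at the saddle point? There, C1, C4, C5 and O6 form a ring of four atoms.

In this class one molecule passes through the saddle point; its barriers here are measured from the minimum at the reactant end of the path, at B3LYP-D3(BJ)/def2-SVP, on that level's own geometries and harmonic frequencies, the gas ideal at 1 atm, 298.15 K. To the electronic barrier are added the changes in zero-point energy and thermal enthalpy and the entropy term, which is minus the temperature times the change in entropy. This step's barrier is 90.6 kcal/mol in electronic energy and 83.9 kcal/mol in free energy: a correction of -6.7 kcal/mol. Counted over 92 of the class's steps, the correction has a median of -4.9 kcal/mol; the middle four fifths reach from -6.5 kcal/mol to -2.4 kcal/mol; the step told here lies under that range. With only the electronic barrier of a further step in hand: take off 4.9 kcal/mol, keep 2.5 kcal/mol as margin; at least four of five counted steps lay inside. For this step the median correction gives 85.7 kcal/mol, the computed barrier 83.9 kcal/mol: a gap of 1.8 kcal/mol, inside the margin; the margin is the longer of that range's two sides from the median, so a step beyond the end nearer the median can still lie inside it.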